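The ketene `CS[CH:4]=[C:2]=O` carries a methylthio group and a hydrogen on its terminal carbon C4, which is doubly bonded to the central carbon C2; C2 in turn carries the ketene oxygen. In the aldehyde `COC(=O)OC[CH:7]=[O:5]` the carbonyl carbon C7 bears a hydrogen and a methylene group, and that methylene bears the methyl carbonate group; O5 is the carbonyl oxygen. The drawn reaction joins the two molecules through two new bonds: C4-C7 forms and C2-O5 forms. C4-C2 drops to a single bond, and C7-O5 drops to a single bond. The product `COC(=O)OC[C@H]1OC(=O)[C@H]1SC` is a four-membered lactone.

From the structures one would expect C2 to be the electrophilic site of the ketene and O5 to be the best nucleophile of the pair. The forecaster reasoned that C2-O5 should develop first and that C4-C7 should close afterwards. The forecaster inferred that positive charge would build on C7 and that negative charge would build on the ketene oxygen. The forecaster expected no separate intermediate, so that the whole change would run in one stage. The methylthio group was thought to make C4 a soft nucleophile toward C7, though that reason is probably mistaken: C4 is nucleophilic chiefly through donation from the ketene oxygen. The carbonate-bearing methylene should raise the electrophilicity of C7 and should weaken the donation from O5. The forecaster concluded that the barrier would be set by two partners that must be organised with no catalyst to polarise the carbonyl. The forecaster assumed that the burden of the four-membered ring would develop only beyond the transition state. The forecaster judged that the transition state would be central.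

Unless something else is named, an energy here is an electronic energy at B3LYP-D3(BJ)/def2-SVP in the gas phase, and a barrier is counted from the complex of the two partners. The charges are IAO charges and the bond orders are of Wiberg's kind, in the IAO basis. The stretch in which the bonds change is the part of the path to follow from the reactant end. Attention goes to the two forming bonds on the climb, and at 24% of the stretch of the path in which the bonds change the electronic energy at B3LYP-D3(BJ)/def2-SVP in the gas phase is 22.3 kcal/mol above the complex of the two partners, with C4-C7 at 2.41 Å (bond order 0.19), C2-O5 at 1.90 Å (0.31).

Next comes the summit of the path: the transition state lies at 29% of the stretch of the path in which the bonds change. The blind forecast that the transition state would be central does not hold: judged by how far the bond changes have come, the transition state is early. How high is that summit? The calculation gives a 22.8 kcal/mol barrier in electronic energy above the complex of the two partners at B3LYP-D3(BJ)/def2-SVP in the gas phase. Beside it stands a 27.7 kcal/mol barrier in electronic energy above the complex of the two partners at ωB97M-V/def2-TZVP//B3LYP-D3(BJ)/def2-SVP in the gas phase. The blind forecast of 27.0 kcal/mol for the barrier in electronic energy above the complex of the two partners at B3LYP-D3(BJ)/def2-SVP in the gas phase lies 4.2 kcal/mol over the calculated value.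

Toward the product end the same two bonds come up again: at 74% of the stretch of the path in which the bonds change the electronic energy at B3LYP-D3(BJ)/def2-SVP in the gas phase is 1.6 kcal/mol above the complex of the two partners, with C4-C7 at 1.76 Å (bond order 0.83), C2-O5 at 1.40 Å (0.94).

Do the two bonds change together or one after the other? C2-O5 reaches half of its change at 33% of the stretch of the path in which the bonds change, and C4-C7 reaches half of its change at 44% of that stretch. The blind forecast that C2-O5 would change before C4-C7 along the path has the numbers leaning in its favour: they put C2-O5 ahead, though not by enough on every measure for a firm call. As for the shape of the whole path, the forecast that the path would run in one stage holds: along the path the bonds change in one stage.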